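A forecaster approaching this case had the drawn structures, the bonds that change, the level and the medium before it. Energies, distances, bond orders and charges from the calculation were all hidden from it. Its starting point was the drawn step, `C[S@:4](=[O:3])[CH2:8][CH2:1]c1ccncc1>>C[S:4][OH:3].c1cc([CH:1]=[CH2:8])ccn1`. As drawn, from left to right, this step is a sulfoxide syn elimination. On the left, S4 bears a methyl group and the oxygen O3. S4 is joined to C8, and C8 is joined to C1, which bears the pyridine ring and the hydrogen H1. On the right stand two molecules, `C[S:4][OH:3]`, in which O3 now carries the former H1, and the alkene `[CH2:8]=[CH:1]c1ccncc1`. Reading across the arrow, the H1-O3 bond forms, the H1-C1 bond breaks and the C8-S4 bond breaks, S4-O3 drops to a single bond, and C1-C8 rises to a double bond.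

The forecaster pictured a cyclic transition state in which O3 would take H1 from C1 as C8-S4 stretched and broke. The forecaster reasoned that the barrier would depend on how well the oxygen could reach the hydrogen. It thought the pyridine ring on C1 would conjugate with the forming double bond and that the transition state would feel part of that. The forecaster argued that the ring would draw electron density from the H1-C1 bond and that H1 would pass more easily to the basic oxygen. It expected this activation to trim the barrier from the range it assumed for simple alkyl sulfoxides. For the geometry, the forecaster expected the hydrogen transfer to be advanced at the saddle point. The H1-C1 bond should be stretched past its resting length, and the forming H1-O3 bond should still be long. The forecaster reasoned that breaking at both H1 and S4 would be substantially under way and that the new bond to oxygen would not yet be short. It concluded that the transition state would be central.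

The energies come next. For all of them, energies are given in electronic energy at ωB97M-V/def2-TZVP//B3LYP-D3(BJ)/def2-SVP in the gas phase, unless something else is named, and a barrier is counted from the minimum at the reactant end of the path. The overall balance of the step comes to a reaction energy of 11.1 kcal/mol in electronic energy between the minima at the two ends of the path at ωB97M-V/def2-TZVP//B3LYP-D3(BJ)/def2-SVP in the gas phase. How high is the climb between the two ends? The saddle point stands at a barrier of 31.3 kcal/mol in electronic energy above the minimum at the reactant end of the path at ωB97M-V/def2-TZVP//B3LYP-D3(BJ)/def2-SVP in the gas phase. The blind forecast of 27.0 kcal/mol for the barrier in electronic energy above the minimum at the reactant end of the path at ωB97M-V/def2-TZVP//B3LYP-D3(BJ)/def2-SVP in the gas phase came out 4.3 kcal/mol too low.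

The geometry of that saddle point can now be read bond by bond, beginning with the carbon that gives up its hydrogen. The path starts from an H1-C1 distance of 1.10 Å at the reactant end of the path and arrives at an H1-C1 distance of 1.37 Å at the transition state. The forecast of 1.35 Å for H1-C1 came out 0.02 Å too short, which counts as a hit. On the oxygen side, the path closes with an H1-O3 distance of 0.97 Å at the product end of the path, and the optimised saddle point has an H1-O3 distance of 1.25 Å at the transition state. For this distance, the forecast of 1.25 Å for H1-O3 came out exactly right, which counts as a hit. The remaining bond, C8-S4, goes from a C8-S4 distance of 1.86 Å at the reactant end of the path to a C8-S4 distance of 2.29 Å at the transition state.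

What moves in the saddle point itself? The computed structure has a single imaginary frequency of 1300i cm-1. Before the electronic description of this structure, one convention is needed: the charges are IAO charges and the bond orders are of Wiberg's kind, in the IAO basis, at B3LYP-D3(BJ)/def2-SVP. In the imaginary mode, H1-O3 makes up 50% of the stretching of the three forming and breaking bonds in the imaginary mode. Alongside it, H1-C1 makes up 50% of the stretching of the three forming and breaking bonds in the imaginary mode. The third share belongs to the bond to sulfur: C8-S4 makes up 0% of the stretching of the three forming and breaking bonds in the imaginary mode.

The charges on the atoms of the cycle can be followed from one end of the climb to the saddle point. On sulfur they run from a charge of 1.03 e on S4 at the reactant end of the path to a charge of 0.70 e on S4 at the transition state. On oxygen the pair is a charge of -0.87 e on O3 at the reactant end of the path and a charge of -0.69 e on O3 at the transition state. The migrating atom goes from a charge of 0.15 e on H1 at the reactant end of the path to a charge of 0.24 e on H1 at the transition state.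

How far has each bond travelled? The structure carries an H1-O3 bond order of 0.44, an H1-C1 bond order of 0.43 and a C8-S4 bond order of 0.50, and the carbon-carbon link stands at a C1-C8 bond order of 1.31. Expressed as progress, H1-O3 has made 52% of its change in bond order, and H1-C1 has made 54% of its change in bond order. For the bond to sulfur, C8-S4 has made 42% of its change in bond order. Across the whole path, along the path the bonds change in one stage, and along the path H1-C1 and H1-O3 change together. At the transition state, H1-C1 and H1-O3 are about equally far along. Over all three, the three forming and breaking bonds have made 49% of their change in bond order on average at the transition state. On the look of the saddle point, the blind forecast that the transition state would be central holds: this is a central transition state.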